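Question: for the fragmentation `C[CH:8]([O:3]C[C:7]#[CH:9])[CH3:1]>>C[CH:8]=[CH2:1].C1[C:7](=[CH2:9])[O:3]1`, what do the structures lead a forecaster to say about the barrier, the two distances to the migrating hydrogen and the position of the transition state, and what does the calculation give on each point?

The forecaster's first thought was that the hydrogen would have to come from a methyl group with nothing next to it to help. It reasoned that such a carbon-hydrogen bond would be strong and would lend the transition state no stabilisation. The forecaster argued further that the alkyne would have to bend at both of its carbons to take up a hydrogen at one and an oxygen at the other. It thought that closing the oxygen onto a carbon next to its own methylene neighbour would build a costly small ring with a double bond outside it. The forecaster judged that the loss of the ether bond at the secondary carbon and the new alkene would give back only a small part of this cost. On the energy, it concluded that the product pair should stand well above the reactant and that the barrier should be correspondingly large. On the geometry, the forecaster inferred that the transition state would look like the products. It expected the hydrogen to be largely handed over to the alkyne terminus, with its old bond to the methyl carbon stretched well beyond a normal length and its new bond not much beyond one.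

What the drawn structures themselves say is this. The reactant `[CH:9]#[C:7]C[O:3][CH:8](C)[CH3:1]` gives the two products `[CH2:1]=[CH:8]C` and `[CH2:9]=[C:7]1C[O:3]1`. C9-H1 forms and O3-C7 forms, while C1-H1 breaks and C8-O3 breaks. C8-C1 rises to a double bond in the propene product, and the triple bond C7-C9 of the reactant is drawn as a double bond in the ring product. At the transition state the reacting atoms make a ring of six atoms.

The saddle point and the energies are the RGD1 data set's: electronic energies at B3LYP-D3/TZVP in the gas phase, each side as the set optimised it, each molecule on its own. The set assigned the saddle point to this reaction with a trained classifier and reports no path followed from it at a DFT level. Bond orders (Wiberg, IAO basis) and IAO charges are ours, at B3LYP-D3(BJ)/def2-SVP on the set's geometries.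

The hydrogen comes first in the answer. The optimised saddle point has a C9-H1 distance of 1.37 Å at the transition state. On this new bond to hydrogen, the forecast of 1.27 Å for C9-H1 came out 0.10 Å too short, which counts as a hit. On the methyl side the same structure shows a C1-H1 distance of 1.36 Å. The forecast of 1.48 Å for C1-H1 came out 0.12 Å too long, which counts as a hit.

The two bonds to oxygen are the other part of the six-atom ring, and the geometry has an O3-C7 distance of 2.17 Å and a C8-O3 distance of 2.37 Å. The bond orders put these four contacts on a common scale: the bond order of O3-C7 at the transition state, 0.30, is smaller than that of C9-H1, 0.40, and the bond order of C1-H1 at the transition state, 0.44, is larger than that of C8-O3, 0.27. The two carbon-carbon bonds appear as C8-C1 with a bond order of 1.44 at the transition state and C7-C9 with a bond order of 2.41.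

How far has each bond come? For the breaking pair, C8-O3 stands at 72% of its change in bond order, and C1-H1 stands at 54% of its change in bond order. For the forming pair, C9-H1 stands at 43% of its change in bond order, and O3-C7 stands at 26% of its change in bond order. Across the set, the four forming and breaking bonds have made 49% of their change in bond order on average. As to where that places the saddle point, the blind forecast that the transition state would be late does not hold: this is a central transition state.

The energies close the answer. Between the reactant and the two products the calculation finds a reaction energy of 19.1 kcal/mol. The way back has a reverse barrier above the separate products that comes to 58.0 kcal/mol. In the forward direction there is a barrier above the reactant that comes to 77.1 kcal/mol. Concerning this height, the blind forecast of 63.0 kcal/mol for the barrier came out 14.1 kcal/mol too low.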